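Ethoxy member: `C/[N+:6]([CH2-:1])=[CH:4]/C#N.CCO[C:5]#[CH:8]>>CCO[C:5]1=[CH:8][C@H:4](C#N)[N:6](C)[CH2:1]1`. Methyl member: `C/[N+:6]([CH2-:1])=[CH:4]/C#N.C[C:5]#[CH:8]>>C[N:6]1[CH2:1][C:5](C)=[CH:8][C@@H:4]1C#N`. Taken from left to right as drawn, the one reaction is a 1,3-dipolar cycloaddition of an azomethine ylide to an alkyne and so is the other.

Same in both: the left-hand side holds the azomethine ylide `[CH2-:1]/[N+:6](C)=[CH:4]\C#N`, with a formal minus on the methylene end C1, a formal plus on N6, which also bears a methyl group, and a double bond from N6 to C4, the carbon with the cyano group. Its partner in the ethoxy member is `[CH:8]#[C:5]OCC`, in the methyl member `[CH:8]#[C:5]C`: each a terminal alkyne with C5 triple-bonded to C8, and C8 carrying hydrogen. On the right-hand side stand `CCO[C:5]1=[CH:8][C@H:4](C#N)[N:6](C)[CH2:1]1` and `C[C:5]1=[CH:8][C@H:4](C#N)[N:6](C)[CH2:1]1`, one molecule each. Each is a five-membered ring with one nitrogen and no formal charges. The new bonds, in both, are C4-C8 and C1-C5. C8-C5 drops from a triple to a double bond, and that double bond lies in the ring. The double bond at N6 is gone too: N6 now has three single bonds. No bond breaks outright. The one changed group stands on C5: ethoxy, attached through its oxygen, or methyl, attached through its carbon. On each side of each reaction it is directly on an atom whose bonds change, C5 holding the triple bond on the left and the new bond to C1 and the ring double bond on the right.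

Only the level changes; the reaction energies stay electronic and in the gas phase; two reaction energies within 1.0 kcal/mol of each other are too close to call; otherwise the more negative one is named as the lower; the same structures, those optimised at B3LYP-D3(BJ)/def2-SVP, are used at both levels; both reaction energies are defined alike: the difference between the separate, relaxed molecules of the two sides, with the left-hand side subtracted. The reaction energies at B3LYP/def2-SVP are -77.3 kcal/mol (the ethoxy member) and -66.0 kcal/mol (the methyl member); the difference comes to 11.3 kcal/mol, and the lower value belongs to the ethoxy member. At B3LYP-D3(BJ)/def2-SVP the ethoxy member shows a reaction energy of -83.3 kcal/mol, the methyl member one of -72.2 kcal/mol, so that the ethoxy member lies 11.1 kcal/mol lower. On paper, the methyl member's reaction forwards and the ethoxy member's backwards add up to an exchange, whose energy is the methyl member's reaction energy less the ethoxy member's. Between B3LYP/def2-SVP and B3LYP-D3(BJ)/def2-SVP the shifts in reaction energy are -6.0 kcal/mol for the ethoxy member, -6.2 kcal/mol for the methyl member; that takes the difference from +11.3 kcal/mol to +11.1 kcal/mol: a change of 0.2 kcal/mol. Within the class (545 counted pairs from 374 reactions), a pair's difference changes by a median of 0.6 kcal/mol, against 7.2 kcal/mol for a reaction energy alone, both as sizes; in eight pairs out of ten the change is 1.1 kcal/mol or less; a lower member can be named at B3LYP/def2-SVP in 483 pairs: at B3LYP-D3(BJ)/def2-SVP the same member is lower in 462, the other in none, and the call is too close in 21; that count includes this pair. If the pair is a new one of this class, take the difference at B3LYP-D3(BJ)/def2-SVP to be its value at B3LYP/def2-SVP: within 1.1 kcal/mol of that value eight times out of ten; the ranking is kept in 462 of 483 ranked pairs; the 0.6 kcal/mol of a difference compares with 7.2 kcal/mol for a reaction energy on its own: at least double; the accuracy of either level is not what these counts test. For this pair the rule is off by 0.2 kcal/mol, a miss within the 1.1 kcal/mol that covers eight pairs in ten; at B3LYP/def2-SVP as at B3LYP-D3(BJ)/def2-SVP, the lower reaction energy belongs to the ethoxy member.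

How often such an estimate holds was counted on some computed cases of the class; for further cases it may hold less often.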